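The forecaster could see the two drawn structures, the list of bonds that change, and the method that was to be applied; no energy, no distance and no bond order from the calculation was available to it. The reactant `C/[C:9](O)=[C:7](\N)[CH:4]=[O:2]` is an open chain in which the aldehyde group, C4 and O2, is attached to C7. C7 carries the amino group and is joined by a double bond to C9, which carries a methyl group and a hydroxyl group. The product `C[C:9]1(O)[O:2][CH:4]=[C:7]1N` is a ring of four atoms, made of C9, O2, C4 and C7. C9-O2 forms. C9-C7 drops to a single bond, C7-C4 rises to a double bond, and C4-O2 drops to a single bond. The reacting atoms at the saddle point are therefore the four atoms of the ring itself.

The forecaster reasoned that the open chain is held down in energy by delocalization, with the amino and hydroxyl groups pushing electron density toward the aldehyde group; it was mistaken about the amino group, which donates toward C9, and only the hydroxyl group is conjugated with the aldehyde in this way. It reasoned that ring closure would destroy this conjugation, would trade a carbon-oxygen double bond for a single one, and would build a small ring with a tetrahedral C9. The product was therefore expected to lie high above the reactant. From this the forecaster concluded that the transition state should be late, with a geometry close to that of the ring. The forming bond was accordingly expected to be already short at the saddle point, not much beyond its length in the product. For the barrier, the forecaster argued that the energy of reaction and the intrinsic cost of a four-electron closure would both have to be paid, and it guessed a high value on these grounds.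

The geometry comes before the energies. The calculation gives C9-O2 at 2.17 Å at the transition state, and the closed ring has C9-O2 at 1.48 Å at the product end of the path. For the electronic description, by bond order is meant the Wiberg bond order in the IAO basis, by charge the IAO charge, at B3LYP-D3(BJ)/def2-SVP. The saddle point shows C9-O2 with a bond order of 0.30 at the transition state and C9-C7 with a bond order of 1.02. Along the remaining two edges of the ring the calculation finds C7-C4 with a bond order of 1.46 and C4-O2 with a bond order of 1.40. As a share of the whole change, C9-O2 has made 30% of its change in bond order. The two atoms that are to be joined can be followed by their charges. At the start the calculation gives a charge of 0.29 e on C9 at the reactant end of the path and a charge of -0.43 e on O2. The saddle point has a charge of 0.41 e on C9 at the transition state and a charge of -0.53 e on O2. As for the course of the path, the path runs in one stage.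

The question of energy is now open, and a convention is needed: the level is M06-2X/def2-TZVP//B3LYP-D3(BJ)/def2-SVP in the gas phase and the energies are given in electronic energy, unless something else is named; a barrier is counted from the minimum at the reactant end of the path. Between reactant and ring the calculation gives a reaction energy of 30.2 kcal/mol in electronic energy between the minima at the two ends of the path at M06-2X/def2-TZVP//B3LYP-D3(BJ)/def2-SVP in the gas phase. For the climb to the saddle point, compared across three methods, the same saddle point gives a barrier in electronic energy above the minimum at the reactant end of the path in the gas phase of 55.3 kcal/mol at B3LYP-D3(BJ)/def2-SVP, 52.3 kcal/mol at ωB97M-V/def2-TZVP and 54.7 kcal/mol at M06-2X/def2-TZVP.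

The three guesses can now be taken in turn. On the distance between the two atoms that join: the blind forecast of 1.90 Å for C9-O2 at the transition state came out 0.27 Å too short. On the place of the saddle point along the path: the blind forecast that the transition state would be late does not hold: the transition state is early. On the height of the climb: the blind forecast of 42.0 kcal/mol for the barrier in electronic energy above the minimum at the reactant end of the path at M06-2X/def2-TZVP//B3LYP-D3(BJ)/def2-SVP in the gas phase came out 12.7 kcal/mol too low.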